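How high is the barrier for this step, `[c:8]1(O)c(CC=C(C)C)c(c2[c:2](occ(c2=O)-c2ccc(cc2)OC)[cH:6]1)O.F[C:1](F)F>>C(=CCC1[C:8]([C@H:6]([c:2]2occ(c(=O)c2C=1O)-c1ccc(cc1)OC)[C:1](F)(F)F)O)(C)C`, and how long is the forming bond at the transition state?

At first sight the forecaster thought that the trifluoromethyl radical should be highly reactive and strongly electrophilic. The forecaster pictured C6 as a strongly nucleophilic site between two oxygen-bearing ring carbons. It thought that the hydroxyl groups, the ring ether oxygen and the prenyl chain should enrich this ring. The forecaster judged that these donors should outweigh the pull of the pyranone carbonyl group. It expected polar charge transfer from the ring to the radical to stabilize the transition state. The forecaster reasoned that this richer ring should lower the barrier below that of plain benzene. It argued that the barrier should stay positive, since dispersion attraction in the approach would offset only part of the distortion cost. The forecaster reasoned that the new carbon-carbon bond should be worth much more than what the ring gives up, so the step should be clearly exothermic. It concluded that such an addition should have an early transition state with C6 only slightly pyramidalized. It expected C6-C1 there to be long, and longer than in additions by less reactive carbon radicals.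

Let us now take the drawn structures and then the numbers, one at a time. The change drawn is an addition of a small carbon radical to a carbon of a six-membered aromatic ring. In the product C6 bears the trifluoromethyl group and its hydrogen, and C6-C1 is the new bond.

Now for the energies. Barriers count from the separated molecules, in gas-phase electronic energy. Energies and coordinates rest on a neural network potential, OrbMol v2.

Your first question concerns the height. This addition has a barrier that comes to 2.4 kcal/mol. The blind guess of 2.0 kcal/mol for the barrier lies 0.4 kcal/mol under the calculated value. Taken over the whole step, the calculation arrives at a reaction energy that comes to -20.6 kcal/mol between the separate, relaxed molecules of both sides. The path was traced from one starting conformer.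

Your second question concerns geometry, and the ring comes first. For the two ring bonds at C6, the optimised structures give a C6-C8 distance of 1.39 Å in the path's first minimum and C2-C6 measuring 1.38 Å at the reactant end. Next comes C6-C8 measuring 1.42 Å at the transition state, with a C2-C6 length of 1.41 Å at the saddle. Then comes C6-C8 measuring 1.51 Å at the path's product end, with C2-C6 at 1.49 Å at the product end of the path.

The new bond appears with C6-C1 measuring 1.54 Å at the path's product end. Against that stands C6-C1 measuring 2.16 Å at the saddle point. The guess of 2.35 Å for C6-C1 is 0.19 Å longer than the calculated value. The potential imitates ωB97M-V in def2-TZVPD. The energy of the separated reactants was raised by four tenths of a kcal/mol, a correction fitted to DFT on similar steps.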